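`C[C:6](=[C:7]=O)[CH:2](C)C`

One methyl group sits on C6 and two sit on C2 in `C[C:6](=[C:7]=O)[CH:2](C)C>>C[CH:6]1[C:7](=O)[C:2]1(C)C`; C2 also bears H2, and C7 bears the oxygen of the ketene. In this step, as in every member of its class, a carbon-carbon bond forms, a carbon-hydrogen bond forms, a carbon-hydrogen bond breaks and a carbon-carbon double bond becomes a single bond; the members are steps that start from one molecule, all from a public data set and recomputed here. The sorting looks at the changing bonds and at which of them share an atom, at nothing beyond in the molecule; the members hold up to 9 non-hydrogen atoms. The reactant is one open-chain ketene: C6 is double-bonded to C7, C7 is double-bonded to oxygen, and C6 is singly bonded to C2, the tertiary carbon of an isopropyl group. Note for later: H2 is the lone hydrogen on C2, and neither C6 nor C7 carries a hydrogen in the reactant. In this step the C2-H2 bond breaks and H2 lands on C6 as the new C6-H2 bond. C2 attaches to C7 through a new C2-C7 bond, and C6-C7 drops to a single bond. At the saddle point the reacting atoms form a ring of four atoms. The product is a cyclopropanone, and its ring of three carbons is new: C6 now bears the former H2 and its methyl group, C2 has two methyl groups and no hydrogen, and C7 is the carbonyl carbon. Gas phase, electronic energies, barriers from the minimum at the reactant end of the path; the geometries come from B3LYP-D3(BJ)/def2-SVP. 68.4 kcal/mol at B3LYP/def2-SVP, 68.5 kcal/mol at B3LYP-D3(BJ)/def2-SVP: this step's barrier moves by +0.1 kcal/mol between the two. Among the 53 steps of its class computed alike the median move is +0.1 kcal/mol; between -0.6 kcal/mol and +0.7 kcal/mol lie eight of ten: this step lies inside that span. The class's median move is small, +0.1 kcal/mol, so it is the allowance that counts; the barrier at B3LYP-D3(BJ)/def2-SVP of a next step computed alike is estimated by its barrier at B3LYP/def2-SVP with the class's median added, give or take 0.7 kcal/mol: in the class itself that held for eight of ten or more of the steps. Taken as it is, this step's barrier at B3LYP/def2-SVP misses the one at B3LYP-D3(BJ)/def2-SVP by 0.1 kcal/mol; the class's median added gives a sum of 68.5 kcal/mol, 0.0 kcal/mol away: within the allowance. The 53 steps counted include this step.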